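In `COC(=O)C[C:4]1=[C:9](C(=O)OC)[C@H:5]2O[C@@H:6]1[CH:2]=[CH:3]2>>COC(=O)C[c:4]1[c:9](C(=O)OC)[cH:5]o[cH:6]1.[CH:3]#[CH:2]` the bonds that have to break are C5-C3 and C6-C2, and no bond is drawn as newly made between atoms that stood apart. The step drawn here, read from left to right, is a retro-Diels-Alder loss of an alkyne from a 7-oxanorbornadiene to a furan.

What does that do to the atoms around those two bonds? In the reactant, C5 and C6 are the two bridgehead carbons. They are linked through the ring oxygen, through C9 and C4, and through C3 and C2. C4 carries a methylene with an ester group on it, and C9 carries an ester group directly. Once C5-C3 and C6-C2 are gone, C3 and C2 leave as `[CH:3]#[CH:2]`, and the double bond C2-C3 of the reactant is a triple bond in that product. What stays behind is `COC(=O)C[c:4]1[cH:6]o[cH:5][c:9]1C(=O)OC`, a five-membered ring of C4, C9, C5, C6 and the oxygen. In that ring C4-C9 drops to a single bond, C5-C9 rises to a double bond, and C4-C6 rises to a double bond.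

Where do the energies come from? The saddle point of this step and the minima on both sides were optimised at B3LYP-D3(BJ)/def2-SVP, and each further level here is a single point on those geometries. How high is the barrier at each level, what reaction energy comes with each, and how far does each barrier stand from the one at the level of the optimisation? The level is B3LYP-D3(BJ)/def2-SVP in the gas phase and the energies are given in electronic energy, unless something else is named; a barrier is counted from the reactant at its lowest located minimum. For this step the calculation gives a barrier in electronic energy above the reactant at its lowest located minimum at B3LYP-D3(BJ)/def2-SVP in the gas phase that comes to 37.1 kcal/mol.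

What do the single points give for the same saddle point? The first of them yields a barrier in electronic energy above the reactant at its lowest located minimum at M06-2X/6-311+G(d,p)//B3LYP-D3(BJ)/def2-SVP in the gas phase that comes to 38.5 kcal/mol. The second yields a barrier in electronic energy above the reactant at its lowest located minimum at ωB97M-V/def2-TZVP//B3LYP-D3(BJ)/def2-SVP in the gas phase that comes to 42.2 kcal/mol. The third yields a barrier in electronic energy above the reactant at its lowest located minimum at ωB97X-D/def2-SVP//B3LYP-D3(BJ)/def2-SVP in the gas phase that comes to 44.1 kcal/mol.

The next question concerns the two sides of the step: the reactant on one hand, the furan and the alkyne as separate molecules on the other. What reaction energy belongs to each level? Starting from the optimised minima, the computed value is a 17.1 kcal/mol reaction energy in electronic energy between the separate, relaxed molecules of the two sides at B3LYP-D3(BJ)/def2-SVP in the gas phase. The first single point yields a 15.5 kcal/mol reaction energy in electronic energy between the separate, relaxed molecules of the two sides at M06-2X/6-311+G(d,p)//B3LYP-D3(BJ)/def2-SVP in the gas phase. The second yields a 17.8 kcal/mol reaction energy in electronic energy between the separate, relaxed molecules of the two sides at ωB97M-V/def2-TZVP//B3LYP-D3(BJ)/def2-SVP in the gas phase. The third yields a 21.3 kcal/mol reaction energy in electronic energy between the separate, relaxed molecules of the two sides at ωB97X-D/def2-SVP//B3LYP-D3(BJ)/def2-SVP in the gas phase.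

That leaves the barriers once more, each set against the one at the level of the optimisation. How large is each shift, taken in the same order? Going from B3LYP-D3(BJ)/def2-SVP to M06-2X/6-311+G(d,p)//B3LYP-D3(BJ)/def2-SVP, in electronic energy in the gas phase, raises the barrier, counted from the reactant at its lowest located minimum, by 1.4 kcal/mol. For the second single point, going from B3LYP-D3(BJ)/def2-SVP to ωB97M-V/def2-TZVP//B3LYP-D3(BJ)/def2-SVP, in electronic energy in the gas phase, raises the barrier, counted from the reactant at its lowest located minimum, by 5.0 kcal/mol. For the third, going from B3LYP-D3(BJ)/def2-SVP to ωB97X-D/def2-SVP//B3LYP-D3(BJ)/def2-SVP, in electronic energy in the gas phase, raises the barrier, counted from the reactant at its lowest located minimum, by 7.0 kcal/mol.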